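The groups on and next to the reacting atoms can be read directly from the drawing: `N#C/[CH:4]=[CH:10]/Cl.FC(F)(F)[C:6](=[O:2])[O:7][OH:3]>>N#C[C@@H:4]1[C@@H:10](Cl)[O:3]1.FC(F)(F)[C:6]([OH:2])=[O:7]`. As drawn, from left to right, this step is an epoxidation of an alkene by a peracid (the Prilezhaev reaction). The alkene `N#C/[CH:4]=[CH:10]/Cl` has two carbons, C4 and C10, which share the double bond, and each carries one hydrogen atom. C4 bears the cyano group and C10 bears a chlorine atom, so each alkene carbon has one substituent besides hydrogen, and the two substituents differ. The peracid `[O:2]=[C:6]([O:7][OH:3])C(F)(F)F` has a trifluoromethyl group on its carbonyl carbon C6. C6 is doubly bonded to O2 and singly bonded to O7; O7 is joined to O3 through the peroxide link, and O3 carries H3. The atom that passes to the alkene is O3, the terminal oxygen of that chain. In this step O3 gives up both of the bonds it has as drawn: O3-O7 breaks and O3-H3 breaks. C4-O3 and C10-O3 are new bonds, and C4-C10 drops to a single bond. H3 moves to the carbonyl oxygen O2, where H3-O2 forms. C6-O2 drops to a single bond, and O7-C6 rises to a double bond. What is new in the product `N#C[C@H]1O[C@@H]1Cl` is a three-membered ring of two carbons and one oxygen, an epoxide; one ring carbon bears the cyano group and the other the chlorine atom, each with its hydrogen. The remainder of the peracid is the carboxylic acid `O=C(O)C(F)(F)F`, which keeps the trifluoromethyl group. The drawing shows which bonds change; it gives no timing among them and no energy. Geometries from B3LYP-D3(BJ)/def2-SVP; on them electronic energies in the gas phase, barriers from the separated molecules. -3.9 kcal/mol: by so much this step's barrier moves from B3LYP/def2-SVP, 21.1 kcal/mol, to B3LYP-D3(BJ)/def2-SVP, 17.2 kcal/mol. Over 149 steps of the class, computed alike, that change has a median of -4.3 kcal/mol; its middle eight tenths run from -5.4 kcal/mol to -3.5 kcal/mol: this step lies inside that span. A next step of this class computed alike: its barrier at B3LYP/def2-SVP plus the class's median, give or take 1.1 kcal/mol, is what to expect at B3LYP-D3(BJ)/def2-SVP: it held in eight of ten or more of these steps. This step's own sum, 16.8 kcal/mol, misses its barrier at B3LYP-D3(BJ)/def2-SVP by 0.4 kcal/mol: within the allowance.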